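The forecaster saw the drawn structures, the list of bonds that change, the level and the medium; it saw no energy, no length and no bond order from the calculation. The reaction is `[CH:4]#[N+:2][CH2-:7].C[C:3](C=O)=[CH2:8]>>C[C@:3]1(C=O)[CH2:7][N:2]=[CH:4][CH2:8]1`. In it, partner A is `[CH:4]#[N+:2][CH2-:7]`, which bears N2, C4 and C7, and partner B is `[CH2:8]=[C:3](C)C=O`, which bears C3 and C8. As drawn, C4-C8 forms and C7-C3 forms, and a five-membered ring closes in which C3 carries the methyl group and the aldehyde group. C8 is a terminal methylene carbon, and C7 bears the formal negative charge next to the positively charged N2.

The forecaster reasoned that partner A is a strongly nucleophilic reagent and that the barrier should therefore be low for a cycloaddition. It thought that joining C7 to the substituted C3 was the electronically less well matched pairing, so the barrier was expected to sit somewhat above that of the ideal pairing; that premise is probably mistaken, since a nitrile ylide like partner A is usually more nucleophilic at its nitrile carbon, C4, which here meets the electrophilic C8. For the geometry, the forecaster argued that C4 would reach the unsubstituted C8 easily and that this contact should be the closer one at the saddle point. The contact between C7 and C3 was expected to remain the more distant one, since the forecaster judged the methyl group and the supposedly weaker electronic match to hamper it. With both distances expected to be long against final single bonds, the forecaster concluded that the transition state would be early.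

The geometry comes before any energy. The optimised saddle point, with the aldehyde carbonyl group s-trans to the reacting double bond beside it, has a single imaginary frequency of 328i cm-1, and in it the calculation finds C4-C8 measuring 2.30 Å at the transition state. On this contact, the forecast of 2.20 Å for C4-C8 came out 0.10 Å too short, which counts as a hit. The second contact appears as C7-C3 measuring 2.69 Å. The forecast of 2.55 Å for C7-C3 came out 0.14 Å too short, which counts as a hit. For scale, the finished ring shows C4-C8 measuring 1.51 Å at the product end of the path and C7-C3 measuring 1.57 Å.

How far have the bonds come in electronic terms? A convention is needed here: bond orders are Wiberg bond orders in the IAO basis and charges are IAO charges, at B3LYP-D3(BJ)/def2-SVP. By that measure C4-C8 stands at 27% of its change in bond order at the transition state, and C7-C3 stands at 14% of its change in bond order. Of the bonds already present in the partners, the saddle point keeps a bond order of 1.58 for C8-C3 and a bond order of 1.51 for N2-C7. Over the pair of new bonds, on average the two forming bonds stand at 21% of their change in bond order. Regarding the position of the saddle point along the path, the blind forecast that the transition state would be early holds: this is an early transition state.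

The energies remain, and their convention is fixed at this point: unless something else is named, an energy here is an electronic energy with zero-point energy at ωB97M-V/def2-TZVP on geometries from B3LYP-D3(BJ)/def2-SVP in the gas phase, and a barrier is counted from the complex of the two partners. Bending the two molecules into their saddle-point shapes has a price, and the electronic distortion energy of partner B at B3LYP-D3(BJ)/def2-SVP in the gas phase, 4.2 kcal/mol, is smaller than that of partner A, 7.9 kcal/mol. Against this price stands an electronic interaction energy of -12.7 kcal/mol between the two distorted partners at the transition state at B3LYP-D3(BJ)/def2-SVP in the gas phase. The ring closure itself comes with a reaction energy in electronic energy with zero-point energy between the minima at the two ends of the path at ωB97M-V/def2-TZVP//B3LYP-D3(BJ)/def2-SVP in the gas phase that comes to -63.6 kcal/mol. The climb from the complex to the saddle point is computed as a barrier in electronic energy with zero-point energy above the complex of the two partners at ωB97M-V/def2-TZVP//B3LYP-D3(BJ)/def2-SVP in the gas phase that comes to 7.2 kcal/mol. For that quantity, the blind forecast of 12.0 kcal/mol for the barrier in electronic energy with zero-point energy above the complex of the two partners at ωB97M-V/def2-TZVP//B3LYP-D3(BJ)/def2-SVP in the gas phase came out 4.8 kcal/mol too high.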